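In the nitrile oxide `[O-:1][N+:9]#[C:3]C1CC1` a cyclopropyl group sits on carbon C3, which is joined to N9, and N9 carries the oxygen O1. In the alkyne `[CH:6]#[C:5]C1CC1` a second cyclopropyl group sits on the internal carbon C5, and the terminal carbon C6 carries hydrogen. With labels, the step reads `C1CC1[C:3]#[N+:9][O-:1].C1CC1[C:5]#[CH:6]>>C1CC1[c:3]1[n:9][o:1][c:5](C2CC2)[cH:6]1`.

The step drawn here, read from left to right, is a 1,3-dipolar cycloaddition of a nitrile oxide to an alkyne.

What must change? Two new bonds form, C3-C6 and O1-C5, and a ring of five atoms closes.

What could be foreseen from these structures? The forecaster reasoned that the dipole is a high-energy species. It expected a good match of orbitals to the alkyne to keep the barrier down. Trading two pi bonds for two sigma bonds should release energy. It expected the new aromatic ring to add to that release.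

How high is the barrier? One convention comes first: unless something else is named, barriers are counted from the separated molecules and given in electronic energy, in the gas phase, at ωB97M-V/def2-TZVP//B3LYP-D3(BJ)/def2-SVP. The calculation places the saddle point at a barrier of 14.1 kcal/mol above the separated molecules, in electronic energy at ωB97M-V/def2-TZVP//B3LYP-D3(BJ)/def2-SVP in the gas phase. The blind forecast of 12.0 kcal/mol for the barrier in electronic energy above the separated molecules at ωB97M-V/def2-TZVP//B3LYP-D3(BJ)/def2-SVP in the gas phase turned out 2.1 kcal/mol too low.

What does the kind of energy change? The first correction gives a barrier of 14.5 kcal/mol above the separated molecules, in electronic energy with zero-point energy at ωB97M-V/def2-TZVP//B3LYP-D3(BJ)/def2-SVP in the gas phase. The next one gives a barrier of 14.3 kcal/mol above the separated molecules, in enthalpy at ωB97M-V/def2-TZVP//B3LYP-D3(BJ)/def2-SVP in the gas phase.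

The free energy of activation is the difference in Gibbs free energy between the saddle point and the starting molecules, at a given temperature and standard state. This quantity comes out as a barrier of 25.9 kcal/mol above the separated molecules, in free energy (harmonic, 1 atm) at ωB97M-V/def2-TZVP//B3LYP-D3(BJ)/def2-SVP in the gas phase. The other standard state gives a barrier of 24.0 kcal/mol above the separated molecules, in free energy (harmonic, 1 M) at ωB97M-V/def2-TZVP//B3LYP-D3(BJ)/def2-SVP in the gas phase. The treatment of low modes brings a barrier of 27.1 kcal/mol above the separated molecules, in free energy (low modes after Grimme, 1 atm) at ωB97M-V/def2-TZVP//B3LYP-D3(BJ)/def2-SVP in the gas phase, and the other standard state then gives a barrier of 25.2 kcal/mol above the separated molecules, in free energy (low modes after Grimme, 1 M) at ωB97M-V/def2-TZVP//B3LYP-D3(BJ)/def2-SVP in the gas phase.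

What does the level of theory change? On the geometries optimised at B3LYP-D3(BJ)/def2-SVP, the saddle point's and those of the minima on both sides, the barrier in electronic energy above the separated molecules in the gas phase comes to 10.1 kcal/mol at B3LYP-D3(BJ)/def2-SVP, 13.5 kcal/mol at M06-2X/6-31G(d), 17.0 kcal/mol at M06-2X/def2-TZVP, 16.0 kcal/mol at ωB97X-D/def2-TZVP and 14.1 kcal/mol at ωB97M-V/def2-TZVP. Each of the other levels can now be set against the level that made the geometries. From B3LYP-D3(BJ)/def2-SVP to M06-2X/6-31G(d)//B3LYP-D3(BJ)/def2-SVP the barrier, counted from the separated molecules, rises by 3.4 kcal/mol; both barriers are in electronic energy in the gas phase. Next, from B3LYP-D3(BJ)/def2-SVP to M06-2X/def2-TZVP//B3LYP-D3(BJ)/def2-SVP the barrier, counted from the separated molecules, rises by 6.9 kcal/mol; both barriers are in electronic energy in the gas phase. Then, from B3LYP-D3(BJ)/def2-SVP to ωB97X-D/def2-TZVP//B3LYP-D3(BJ)/def2-SVP the barrier, counted from the separated molecules, rises by 5.9 kcal/mol; both barriers are in electronic energy in the gas phase.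

Where does the step lead? The path ends with a reaction energy of -79.2 kcal/mol between the minima at the two ends of the path, in electronic energy at ωB97M-V/def2-TZVP//B3LYP-D3(BJ)/def2-SVP in the gas phase. The same path also has a reaction energy of -74.6 kcal/mol between the minima at the two ends of the path, in electronic energy at B3LYP-D3(BJ)/def2-SVP in the gas phase. A third figure is a reaction energy of -86.5 kcal/mol between the separate, relaxed molecules of the two sides, in electronic energy at ωB97M-V/def2-TZVP//B3LYP-D3(BJ)/def2-SVP in the gas phase. The blind forecast of -62.0 kcal/mol for the reaction energy in electronic energy between the separate, relaxed molecules of the two sides at ωB97M-V/def2-TZVP//B3LYP-D3(BJ)/def2-SVP in the gas phase turned out 24.5 kcal/mol too high.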